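`CCC(=O)[C:7]1=[CH:5][CH2:4][C:2](=O)[O:1][C@@H:9]1C`

Start with what hangs on the ring. C7 carries a propanoyl group, an ethyl ketone attached through its carbonyl carbon, and C7 is also one end of the ring double bond. C5, the other end of that double bond, has one hydrogen and no other group. Next to C7 on the other side stands C9, which carries a methyl group and one hydrogen. C9 is the stereocentre of the molecule, and it holds the ring oxygen O1. C4 is a plain methylene lying between C5 and C2. C2 is the carbonyl carbon of the ester, with O1 in the ring and its other oxygen outside it.

The starting material, `CCC(=O)C1=CCC(=O)O[C@@H]1C`, is therefore a six-membered cyclic ester with one double bond in the ring.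

The whole change is `CCC(=O)[C:7]1=[CH:5][CH2:4][C:2](=O)[O:1][C@@H:9]1C>>CCC(=O)/[C:7]([CH:5]=[CH2:4])=[CH:9]\C.O=[C:2]=[O:1]`. The ring comes apart at two places: C4-C2 breaks and C9-O1 breaks. Along the remaining carbon chain, C4-C5 rises to a double bond, C7-C9 rises to a double bond, and C5-C7 drops to a single bond. On the leaving fragment, O1-C2 rises to a double bond.

Two molecules come out. C2 leaves with both of its oxygens as carbon dioxide, `O=C=O`. The other product, `[CH2:4]=[CH:5]/[C:7](=[CH:9]/C)C(=O)CC`, is an open-chain diene. C4 is now its terminal methylene and C5 its neighbouring carbon with one hydrogen. C7 keeps the propanoyl group, with the ketone unchanged as drawn. C9 keeps the methyl group and its hydrogen, but it is a stereocentre no longer. As drawn, the methyl group on C9 and the propanoyl group on C7 stand on the same side of the new double bond.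

For this reaction's class there is a card, counted over 55 reactions that we computed ourselves; as drawn, each is a retro-hetero-Diels-Alder loss of carbon dioxide from a 3,6-dihydro-2-pyranone to a diene, and each has a path that joins its two ends; all of them are computed here along the path that forms the new stereogenic double bond in the (Z) form, and start from a 3,6-dihydro-2-pyranone with groups at position 6 and on the double bond. At ωB97M-V/def2-TZVP//B3LYP-D3(BJ)/def2-SVP in the gas phase, all energies are electronic; a barrier counts from the minimum at the reactant end of the path. On the card the middle eight tenths of the barriers run from 42.1 kcal/mol to 50.2 kcal/mol, around a median of 46.4 kcal/mol. The card's test on itself: each member is left out in turn and given the median of the others; the mean absolute error is 2.9 kcal/mol, and 31% of the estimates lie within two kcal/mol. The card's estimate for this reaction, made without it, comes to 46.5 kcal/mol. Computed for this reaction itself, the barrier is 44.1 kcal/mol. Against the card's middle eight tenths this barrier lies inside the span. The estimate is 2.4 kcal/mol too high; this miss is about as large as the card's mean error, 2.9 kcal/mol. At the saddle point, for C4-C2 the card's middle eight tenths run from 1.72 Å to 1.79 Å, the card's estimate is 1.76 Å, the calculated length 1.83 Å; for C9-O1 the card's middle eight tenths run from 2.19 Å to 2.29 Å, the card's estimate is 2.25 Å, the calculated length 2.18 Å. The saddle point is central, judged by how far the bond changes have come.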